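`C[O:9][C@H:7](C)[CH2:6][O:1]N`

What sits on the two bonded carbons that react? As drawn, C7 bears a methoxy group through O9, a methyl group and one hydrogen, and it is a stereocentre; C6 is a methylene carbon bearing an aminooxy group through O1: `C[O:9][C@H:7](C)[CH2:6][O:1]N>>C[O:9][CH2:6][C@H:7](C)[O:1]N`. A class here gathers steps in which the same bonds change; in this step two carbon-oxygen bonds form and two carbon-oxygen bonds break; its fellow members are steps that start from one molecule, from two public data sets, recomputed here. Of a structure only the changing bonds, and which of them have an atom in common, decide on membership; 9 non-hydrogen atoms is the largest member's size.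

What kind of molecule is the reactant? It is an uncharged open chain with two oxygen atoms. O9 stands between a methyl group and C7. O1 stands between C6 and an amino group, whose nitrogen bears two hydrogens.

Which bonds are lost? C7-O9 breaks, which takes the methoxy group off the stereocentre. C6-O1 breaks, which takes the aminooxy group off the methylene carbon.

What is new in the product? C7-O1 forms, and C7 now bears the aminooxy group. C6-O9 forms, and C6 now bears the methoxy group.

Which atoms take part in the exchange? The four bonds run among C6, C7, O1 and O9, and at the saddle point the reacting atoms form a ring of four atoms.

Barriers from the minimum at the reactant end of the path, in electronic energy, in the gas phase, on geometries optimised at B3LYP-D3(BJ)/def2-SVP.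

81.1 kcal/mol at B3LYP/def2-SVP, 80.8 kcal/mol at B3LYP-D3(BJ)/def2-SVP: this step's barrier moves by -0.3 kcal/mol between the two. Of its class 127 steps are computed alike: for them that move has a median of -0.3 kcal/mol, and eight of ten lie between -0.6 kcal/mol and 0.0 kcal/mol: this step lies inside that span. The class's median move is small, -0.3 kcal/mol, so it is the allowance that counts; the barrier at B3LYP-D3(BJ)/def2-SVP of a next step computed alike is estimated by its barrier at B3LYP/def2-SVP with the class's median added, give or take 0.3 kcal/mol: of the steps counted, eight of ten or more bear that out. Taken as it is, this step's barrier at B3LYP/def2-SVP misses the one at B3LYP-D3(BJ)/def2-SVP by 0.3 kcal/mol; adding the median gives 80.8 kcal/mol and leaves 0.0 kcal/mol: within the allowance. The 127 steps counted include this step.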